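Start at the reactant end of the path, where every bond stands as drawn: `CC(C)C[C:8](=[CH2:3])[N-:9][N+:1]#[C:6]C>>CC(C)C[C:8]1=[N:9][N:1]=[C:6](C)[CH2:3]1`. Trust nothing yet; read the atoms one at a time. C8 carries the isobutyl group, a double bond to the methylene end C3 and a single bond to N9. N9 bears the negative charge and is joined to N1, which bears the positive charge. N1 is tied by a triple bond to C6, and C6 carries a methyl group. The atoms C3, C8, N9, N1 and C6 form an open chain, with C3 and C6 at its two ends. The step drawn here, read from left to right, is a 1,5-electrocyclisation of an N-vinyl nitrile imine.

Now check the right-hand side, atom by atom. C6 and C3 are joined there, so C6-C3 forms and the chain closes on itself. The drawn product holds a five-membered ring and carries neither charge. C8-C3 drops to a single bond. N9-C8 rises to a double bond. C6-N1, drawn triple on the left, is drawn double on the right. On the left, C6 has two neighbours, N1 and the methyl carbon; on the right it has three, N1, the methyl carbon and C3. C3 has one carbon neighbour on the left, C8, and two on the right, C8 and C6. The isobutyl group stays on C8, and the methyl group stays on C6.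

The calculation must supply the rest, and a number needs its terms stated. The charges are IAO charges and the bond orders are of Wiberg's kind, in the IAO basis. Unless something else is named, an energy here is an electronic energy at B3LYP-D3(BJ)/def2-SVP in the gas phase, and a barrier is counted from the minimum at the reactant end of the path.

The atoms at hand are C6 and C3. How far apart do they stand at the opening of the stretch in which the bonds change? 1% into the stretch of the path in which the bonds change, the electronic energy at B3LYP-D3(BJ)/def2-SVP in the gas phase stands at 12.9 kcal/mol above the minimum at the reactant end of the path; C6-C3 is 2.69 Å long (bond order 0.13).

Where does the transition state lie? The transition state comes at 29% of the stretch of the path in which the bonds change. How far has the bond change come there? Judged by how far the bond change has come at the transition state, 26% (under 40% early, over 60% late), the transition state is early; the per cent of the stretch says where it lies on the way, which is another measure. How high does that saddle point stand? The calculation gives a barrier of 17.7 kcal/mol in electronic energy above the minimum at the reactant end of the path at B3LYP-D3(BJ)/def2-SVP in the gas phase. Beside it stands a barrier of 14.5 kcal/mol in electronic energy above the minimum at the reactant end of the path at ωB97M-V/def2-TZVP//B3LYP-D3(BJ)/def2-SVP in the gas phase. Along the path the bonds change in one stage.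

At what point of the stretch is C6-C3 half changed? C6-C3 is half changed at 47% of the stretch of the path in which the bonds change.

Back to the new bond: how long is C6-C3 near the close of the stretch? 99% into the stretch of the path in which the bonds change, the electronic energy at B3LYP-D3(BJ)/def2-SVP in the gas phase stands at 25.1 kcal/mol below the minimum at the reactant end of the path; C6-C3 is 1.65 Å long (bond order 0.96).

The point at 99% of that stretch is not the path's end: its energy stands 13.6 kcal/mol above the minimum at the product end of the path. The step carries a -38.7 kcal/mol reaction energy in electronic energy between the minima at the two ends of the path at B3LYP-D3(BJ)/def2-SVP in the gas phase. B3LYP-D3(BJ)/def2-SVP puts this step's reaction energy too high: on the same geometries ωB97M-V/def2-TZVP gives -49.8 kcal/mol.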